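How much does the barrier of this step depend on the kind of calculation, and what do I allow for on a next step of its kind?

Start with the groups on the reacting atoms, which you can read straight off the reaction as drawn: `C/[N+:3]([CH2-:9])=[CH:1]/[C:6](C)=O.N#CC[CH:7]=[CH2:5]>>C[N:3]1[CH2:9][C@H:7](CC#N)[CH2:5][C@@H:1]1[C:6](C)=O`.

The step drawn here, read from left to right, is a 1,3-dipolar cycloaddition of an azomethine ylide to an alkene.

The ylide has a chain of three reacting atoms: C9, N3 and C1. C9 is a methylene end with two hydrogens and a formal negative charge. N3 stands in the middle with a formal positive charge, and it bears a methyl group. C1 is joined to N3 by a drawn double bond; it bears one hydrogen and an acetyl group, whose carbonyl carbon is C6. One end of the chain, C1, therefore has a carbonyl group right beside it, and the other end, C9, carries hydrogens alone.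

The alkene has its double bond between C5 and C7. C5 is a terminal methylene with two hydrogens. C7 bears one hydrogen and a cyanomethyl group, so the cyano group stands one carbon away from C7.

Two bonds form in this step: C1-C5 and C9-C7. The acetyl-bearing end of the ylide thus joins the terminal methylene of the alkene, and the methylene end of the ylide joins the carbon with the cyanomethyl group. C5-C7 and C1-N3 each drop to a single bond. The saddle point of this step has the exo shape, with the acetyl group's carbonyl s-cis to the C1-N3 double bond.

New in the product is a five-membered ring, a pyrrolidine, closed through N3, C9, C7, C5 and C1. It has no formal charges, and C1 and C7 are stereocentres, each drawn with a defined configuration.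

Geometries from B3LYP-D3(BJ)/def2-SVP; on them electronic energies in the gas phase, barriers from the complex of the two partners. Counted from the separated molecules this step's barrier at B3LYP-D3(BJ)/def2-SVP is negative, -0.2 kcal/mol: the two first bind to a complex 7.4 kcal/mol below them, and the saddle point still lies below where they started; so the barriers here count from that complex. Keep basis-set superposition in mind: with a double-zeta basis, partners that sit close use each other's basis functions, so the complex and the saddle point both come out a few kcal/mol too low relative to the separated molecules. At B3LYP-D3(BJ)/def2-SVP this step's barrier is 7.2 kcal/mol, at ωB97M-V/def2-TZVP 9.4 kcal/mol: a move by +2.2 kcal/mol. Its class, 308 steps computed alike, has a median of +1.5 kcal/mol for that change, with eight of ten from +0.4 kcal/mol to +2.5 kcal/mol: this step lies inside that span. A next step of this class computed alike: its barrier at B3LYP-D3(BJ)/def2-SVP plus the class's median, give or take 1.1 kcal/mol, is what to expect at ωB97M-V/def2-TZVP: it held in eight of ten or more of these steps. For this step too the sum came within the allowance: 8.7 kcal/mol, 0.7 kcal/mol from its barrier at ωB97M-V/def2-TZVP; without the median added the miss is 2.2 kcal/mol; this step is itself among the 308 steps counted.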